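Let us look at what is drawn on the board: `CC(C)(C)[C@:8]1([N+:1](=[O:4])[O-:6])CCC[CH2:2]1>>CC(C)(C)[C:8]1=[CH:2]CCC1.[N:1](=[O:4])[OH:6]`. C8 is a ring carbon of a five-membered ring, and it carries a tert-butyl group and a nitro group. It has no hydrogen of its own. Its ring neighbour C2 bears H2. The nitro group is joined to C8 through N1, and N1 carries the two oxygens O4 and O6, with the formal negative charge drawn on O6.

As drawn, from left to right, this step is a five-centre loss of nitrous acid from a nitroalkane.

What has to change? Two bonds must break, H2-C2 and C8-N1, and one must form, H2-O6. In the drawn product, C2-C8 rises to a double bond inside the five-membered ring.

Now let us think through what a forecaster made of these structures, with no calculation at hand. The forecaster reasoned that O6 would be a poor acceptor for H2 until negative charge built up on the nitro group. It expected H2-C2 to be stretched at the saddle point and H2-O6 to be still long. The forecaster concluded that H2-C2 would be the further along of these two bonds. The forecaster judged that the height of the climb would be set by a carbon-nitrogen bond and a carbon-hydrogen bond breaking in the same event. It expected the substituted centre at C8 to trim that cost somewhat.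

So let us go to the saddle point. At the reactant end we start from an H2-C2 distance of 1.10 Å at the reactant end of the path and a C8-N1 distance of 1.56 Å. The optimised saddle point has lengths of 1.30 Å for H2-O6 and 1.33 Å for H2-C2 and 2.37 Å for C8-N1 at the transition state. For the forming bond, the forecast of 1.35 Å for H2-O6 came out 0.05 Å too long, which counts as a hit. The forecast of 1.30 Å for H2-C2 came out 0.03 Å too short, which counts as a hit. Across the C2-C8 bond, the structure shows an angle H2-C2-C8-N1 of 3° at the transition state.

How far has each bond come? We need a yardstick here: by bond order is meant the Wiberg bond order in the IAO basis, by charge the IAO charge, at B3LYP-D3(BJ)/def2-SVP. H2-O6 has covered 49% of the way to its product bond order at the transition state, and H2-C2 has covered 55% of the way to its product bond order. The blind forecast that H2-C2 would be further along than H2-O6 at the transition state has the numbers leaning in its favour: they put H2-C2 ahead, though not by enough on every measure for a firm call. Along the path H2-C2 and H2-O6 change together.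

And the bond to nitrogen? C8-N1 has covered 80% of the way to its product bond order at the transition state. At the transition state, C8-N1 is further along than H2-O6, and at the transition state, H2-C2 is less advanced than C8-N1. We also look at the ring bond, which stands at a C2-C8 bond order of 1.38 at the transition state.

Where does this saddle point lie between the two ends? The three forming and breaking bonds have made 61% of their change in bond order on average, and the transition state is late. For the event as a whole we have a synchronicity of 0.85 at the transition state, and the path has a single stage.

How high is the climb? We fix our convention: energies are given in free energy (low modes after Grimme, 1 M) at ωB97M-V/def2-TZVP//B3LYP-D3(BJ)/def2-SVP in the gas phase, unless something else is named, and a barrier is counted from the reactant at its lowest located minimum. The calculation arrives at a barrier of 33.8 kcal/mol in free energy (low modes after Grimme, 1 M) above the reactant at its lowest located minimum at ωB97M-V/def2-TZVP//B3LYP-D3(BJ)/def2-SVP in the gas phase. The blind forecast of 39.0 kcal/mol for the barrier in free energy (low modes after Grimme, 1 M) above the reactant at its lowest located minimum at ωB97M-V/def2-TZVP//B3LYP-D3(BJ)/def2-SVP in the gas phase came out 5.2 kcal/mol too high. Going from the gas phase to the SMD (solvation model based on density) continuum model of acetonitrile at B3LYP-D3(BJ)/def2-SVP, in electronic energy, moves the barrier, counted from the reactant at its lowest located minimum, by 0.9 kcal/mol, which counts as about the same.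

Where does the step end? For the two sides we get a reaction energy in free energy (low modes after Grimme, 1 M) between the separate, relaxed molecules of the two sides at ωB97M-V/def2-TZVP//B3LYP-D3(BJ)/def2-SVP in the gas phase that comes to 2.8 kcal/mol.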